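One bond has to be made and one has to be broken in `C/[N:5]=[C:1](\c1ccccc1)[O:6][c:3]1ccccc1>>C[N:5]([C:1](c1ccccc1)=[O:6])[c:3]1ccccc1`: C3-N5 forms and C3-O6 breaks, and the phenyl ring attached through C3 passes from oxygen to nitrogen. The drawing holds a single neutral molecule on each side, the two being isomers, with no reagent or catalyst and no formal charge. The reactant is an imidate. Its imidoyl carbon C1 has three partners: a phenyl ring, O6 through a single bond and N5 through a double bond. O6 links C1 to C3, which is a carbon of a second phenyl ring. N5 bears a methyl group in addition to its double bond to C1. Neither phenyl ring carries a substituent, and the ring carbons next to C3 bear hydrogen atoms. Between the heteroatoms and C1, O6-C1 rises to a double bond and C1-N5 drops to a single bond. The product is an amide: O6 is a carbonyl oxygen bonded to C1 alone, and N5 bears three carbon substituents, namely C1, C3 and the methyl carbon. A card (a summary in numbers, counted over reactions of one class) of this reaction's class rests on 36 reactions that we have computed ourselves; each is, as drawn, a Chapman rearrangement; these reactions all start from an aryl or pyridin-2-yl N-methylimidate, a phenyl acetimidate with an aryl or furyl group on nitrogen, or phenyl N-(3-methoxyphenyl)formimidate, with a second aromatic ring on the imidoyl carbon, on the ring that shifts or on nitrogen. At ωB97M-V/def2-TZVP//B3LYP-D3(BJ)/def2-SVP in the gas phase, all energies are electronic; a barrier counts from the minimum at the reactant end of the path. The barriers on the card centre on a median of 41.0 kcal/mol and, for eight of ten, stay between 39.4 kcal/mol and 44.5 kcal/mol. Estimating each member by the median of all the others gives a mean absolute error of 1.8 kcal/mol, and 53% of the members come out within two kcal/mol. For this reaction the estimate, the median of the other members, is 41.2 kcal/mol. For this reaction the calculation gives a barrier of 40.2 kcal/mol. This barrier lies inside the span in which eight of ten of the card's barriers lie. The estimate missed by 1.0 kcal/mol, too high; that is smaller than the card's mean error of 1.8 kcal/mol. At the saddle point, for C3-N5 eight of ten of the card's reactions have 1.81 Å to 1.89 Å, the card estimates 1.84 Å, and the calculation gives 1.82 Å; for C3-O6 eight of ten of the card's reactions have 1.69 Å to 1.79 Å, the card estimates 1.71 Å, and the calculation gives 1.69 Å.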